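Start with the groups on the ring as you see them drawn in `Cn1[cH:8][cH:7][cH:1][c:4]1O>>CN1[C@@H:8]2[CH:7]=[CH:1][C@:4]12O`: C4 carries a hydroxyl group and has the ring nitrogen as a neighbour, the nitrogen carries a methyl group, and C8, on the other side of that nitrogen, carries one hydrogen. Steps of two public data sets, computed anew, with the same pattern of forming, breaking and order-changing bonds between the same elements make up its class.

What is the reactant? You have a pyrrole, a five-membered ring of one nitrogen and four carbons, with the methyl group on the nitrogen and the hydroxyl group on a carbon beside it. The ring atoms run nitrogen, C8, C7, C1, C4 and back to the nitrogen. C7 and C1 each carry one hydrogen. Drawn with alternating bonds, the ring has one double bond between C8 and C7, another between C1 and C4, and a single bond between C7 and C1. C8 and C4 both flank the nitrogen, and the reactant has no bond between these two carbons.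

Which bonds change? Four, all of them among these four carbons. The bond C8-C4 forms. C8-C7 drops to a single bond. C7-C1 rises to a double bond. C1-C4 drops to a single bond. No bond breaks, and each group stays on the atom that carried it.

What is new in the product? The new bond C8-C4 is shared by two rings: a three-membered ring of the nitrogen, C8 and C4, and a four-membered ring of C8, C7, C1 and C4. C8 now bears the nitrogen, C7, C4 and its hydrogen; C4 bears the nitrogen, C1, C8 and the hydroxyl group.

Counted from the minimum at the reactant end of the path: electronic energies, gas phase, geometries from B3LYP-D3(BJ)/def2-SVP throughout. -1.7 kcal/mol: by so much this step's barrier moves from M06-2X/def2-TZVP, 98.5 kcal/mol, to ωB97M-V/def2-TZVP, 96.8 kcal/mol. For that change the class's median is -1.2 kcal/mol over 60 steps computed alike; eight of ten lie between -1.9 kcal/mol and -0.7 kcal/mol; this step lies inside that span. For a next step of this class computed alike: add the class's median to the barrier at M06-2X/def2-TZVP and allow for 0.7 kcal/mol: in eight of ten or more of these steps the sum lay that near the barrier at ωB97M-V/def2-TZVP. On this step itself 98.5 kcal/mol with the median added gives 97.3 kcal/mol, 0.5 kcal/mol from the 96.8 kcal/mol at ωB97M-V/def2-TZVP: within that allowance; taken as it is, the barrier at M06-2X/def2-TZVP misses that at ωB97M-V/def2-TZVP by 1.7 kcal/mol; this step is one of the 60 steps counted.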